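Two new bonds have to be made in `CC(=O)/[CH:2]=[N+:7](/C)[CH2-:9].N#C/[CH:3]=[CH:8]/C#N>>CC(=O)[C@@H:2]1[N:7](C)[CH2:9][C@@H:8](C#N)[C@@H:3]1C#N`: C2-C3 and C9-C8. And what has to be broken? As drawn, nothing comes apart outright: C3 and C8 stay bonded, and C3-C8 drops to a single bond, as does C2-N7.

Take the molecules one at a time. On the left you have `[CH2-:9]/[N+:7](C)=[CH:2]\C(C)=O`, and its reacting part is a chain of three atoms: C2, N7 and C9. N7, in the middle, carries the formal positive charge. C9, at one end, carries the formal negative charge, and C2, at the other end, is drawn with a double bond to N7. The second molecule is `N#C/[CH:3]=[CH:8]/C#N`, an alkene whose carbons are C3 and C8, drawn with its two cyano groups on opposite sides of the double bond. On the right stands `CC(=O)[C@H]1[C@@H](C#N)[C@H](C#N)CN1C`, which carries no formal charge at all.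

The step drawn here, read from left to right, is a 1,3-dipolar cycloaddition of an azomethine ylide to an alkene.

Now walk around the product, and you will see what each reacting atom bears. How many atoms does the ring hold? Five: go from C2 to N7, on to C9, C8 and C3, and back to C2. What sits on C2? One hydrogen and an acetyl group, attached through its carbonyl carbon. What sits on N7? A methyl group, on both sides of the arrow. C9 is a methylene end with two hydrogens and no further group. C3 and C8 each bear one hydrogen and one cyano group, so the two alkene carbons are alike as drawn, and only the labels tell them apart.

The two ends of the ylide are a different matter. Which groups does each new bond bring into contact? C2-C3 forms between a carbon bearing the acetyl group and a carbon bearing a cyano group. C9-C8 forms between the bare methylene end and a carbon bearing the other cyano group. The acetyl group and the two cyano groups come through the step unchanged, and the methyl group on N7 does too.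

A bond's progress is the share made of its change in Wiberg bond order from end to end of the path; the energies, electronic, in the gas phase, at B3LYP-D3(BJ)/def2-SVP, count from the complex of the two partners. The barrier comes to 3.1 kcal/mol, the reaction energy to -33.7 kcal/mol. The saddle point has C2-C3 at 2.50 Å (bond order 0.25) and C9-C8 at 2.24 Å (bond order 0.34). There the two forming bonds have come 26% of their way on the mean; in its class, 258 steps computed alike, the median is 27% and eight of ten lie between 20% and 30%: this step lies inside that span. Up to a reaction energy of -43.0 kcal/mol, their median, these steps make up the more downhill half, with saddle points at a median of 26%; the other half at 27%: within a point of each other: in this class the two halves do not part; this step is of the less downhill half. Three classes computed alike, in the order of their median reaction energies, each with that median and with the median of how far the bonds have come at its saddle points: this step's class, 258 steps: -43.0 kcal/mol, 27%; a [3,3]-sigmatropic rearrangement of an allylic cyanate or thiocyanate to an isocyanate or isothiocyanate, 162 steps: -29.8 kcal/mol, 38%; a 1,3-dipolar cycloaddition of nitrous oxide to an alkene, 71 steps: +0.9 kcal/mol, 42%. Eight of ten or more of the steps of this step's class keep within 7 points of its median; allow for as much on a next step of the class. With the geometries unchanged, a better level, ωB97M-V/def2-TZVP, gives this step a reaction energy of -45.6 kcal/mol. At ωB97M-V/def2-TZVP the median reaction energy for this step's class would be about -52 kcal/mol in place of -43.0 kcal/mol. At ωB97M-V/def2-TZVP the median reaction energy for the 1,3-dipolar cycloaddition of nitrous oxide to an alkene would be about -5 kcal/mol in place of +0.9 kcal/mol, so over half of the steps counted for it are downhill, not uphill.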